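`C=C(Cc1ccccc1)/[CH:8]=[CH:2]\[CH:9]=[CH:6]/[CH3:3]`

As drawn, the methyl carbon C3 stands on C6, and C6 is doubly bonded to C9. A single bond joins C9 to C2, and C2 is doubly bonded to C8. C8 in turn carries a further alkene carbon, which bears a terminal methylene and a benzyl group. The step is drawn as `C=C(Cc1ccccc1)/[CH:8]=[CH:2]\[CH:9]=[CH:6]/[CH3:3]>>C=C(Cc1ccccc1)[CH2:8]/[CH:2]=[CH:9]\[CH:6]=[CH2:3]`.

The step drawn here, read from left to right, is a [1,5]-sigmatropic hydrogen shift.

H3 must leave C3 for C8: the H3-C3 bond breaks and the H3-C8 bond forms. Along the chain, C3-C6 and C9-C2 each rise to a double bond, while C6-C9 and C2-C8 each drop to a single bond.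

The forecaster pictured a concerted shift of H3 with no need for charge separation. It reasoned that the shift would need only a rotation and some bending of the chain. The alkene on C8 was expected to conjugate with the migrating terminus and to spread the transition state over a longer chain. That should bring the barrier somewhat below that of a bare diene. The benzyl group was thought to be too remote to do much. The forecaster judged that the product would lose one unit of conjugation and, mistakenly, one alkyl substituent on a double bond; the methyl on C6 does go, but C8 becomes an alkyl substituent on both neighbouring double bonds. On the forecaster's tally, the step should therefore be mildly uphill.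

Barriers are counted from the reactant at its lowest located minimum; unless something else is named they are given in electronic energy, in the gas phase, at ωB97M-V/def2-TZVP//B3LYP-D3(BJ)/def2-SVP. The calculation gives the step a barrier of 38.5 kcal/mol in electronic energy above the reactant at its lowest located minimum at ωB97M-V/def2-TZVP//B3LYP-D3(BJ)/def2-SVP in the gas phase. The blind forecast of 34.0 kcal/mol for the barrier in electronic energy above the reactant at its lowest located minimum at ωB97M-V/def2-TZVP//B3LYP-D3(BJ)/def2-SVP in the gas phase came out 4.5 kcal/mol too low.

The first correction to this figure brings a barrier of 35.4 kcal/mol in electronic energy with zero-point energy above the reactant at its lowest located minimum at ωB97M-V/def2-TZVP//B3LYP-D3(BJ)/def2-SVP in the gas phase. The enthalpy of activation is the difference in enthalpy between the saddle point and the reactant, which adds thermal vibrational energy and the pressure-volume term to the electronic energy. For this step the computed value is a barrier of 34.6 kcal/mol in enthalpy above the reactant at its lowest located minimum at ωB97M-V/def2-TZVP//B3LYP-D3(BJ)/def2-SVP in the gas phase. The harmonic treatment then yields a barrier of 36.8 kcal/mol in free energy (harmonic, 1 atm) above the reactant at its lowest located minimum at ωB97M-V/def2-TZVP//B3LYP-D3(BJ)/def2-SVP in the gas phase. Handling the low modes after Grimme yields a barrier of 36.5 kcal/mol in free energy (low modes after Grimme, 1 atm) above the reactant at its lowest located minimum at ωB97M-V/def2-TZVP//B3LYP-D3(BJ)/def2-SVP in the gas phase. The change of standard state comes next, with a barrier of 36.8 kcal/mol in free energy (harmonic, 1 M) above the reactant at its lowest located minimum at ωB97M-V/def2-TZVP//B3LYP-D3(BJ)/def2-SVP in the gas phase and a barrier of 36.5 kcal/mol in free energy (low modes after Grimme, 1 M) above the reactant at its lowest located minimum at ωB97M-V/def2-TZVP//B3LYP-D3(BJ)/def2-SVP in the gas phase.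

The count also has a second starting point, and from it the path shows a barrier of 37.4 kcal/mol in electronic energy above the minimum at the reactant end of the path at ωB97M-V/def2-TZVP//B3LYP-D3(BJ)/def2-SVP in the gas phase.

The path ends with a 1.2 kcal/mol reaction energy in electronic energy between the minima at the two ends of the path at ωB97M-V/def2-TZVP//B3LYP-D3(BJ)/def2-SVP in the gas phase. The same path ends with a 3.0 kcal/mol reaction energy in electronic energy between the minima at the two ends of the path at B3LYP-D3(BJ)/def2-SVP in the gas phase. The step carries a 1.1 kcal/mol reaction energy in electronic energy between the separate, relaxed molecules of the two sides at ωB97M-V/def2-TZVP//B3LYP-D3(BJ)/def2-SVP in the gas phase. The blind forecast of 4.0 kcal/mol for the reaction energy in electronic energy between the separate, relaxed molecules of the two sides at ωB97M-V/def2-TZVP//B3LYP-D3(BJ)/def2-SVP in the gas phase came out 2.9 kcal/mol too high.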